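`C/[N:9]=[N+:3](\C)[N-:1]C(=O)C(F)(F)F.C[CH:2]=[CH2:6]>>C[N:9]1[N:3](C)[N:1](C(=O)C(F)(F)F)[CH2:6][C@H:2]1C`

`COC(=O)[N-:1]/[N+:3](C)=[N:9]/C.C[CH:2]=[CH2:6]>>COC(=O)[N:1]1[N:3](C)[N:9](C)[C@H:2](C)[CH2:6]1`

The pair shown is made of two reactions of a single class: from left to right as drawn, a 1,3-dipolar cycloaddition of an azimine to an alkene each time.

Single change to keep in mind: the group on N1 is trifluoroacetyl in the trifluoroacetyl member and methoxycarbonyl in the methoxycarbonyl member. Left-hand side, each member: two separate molecules. One is the azimine, a chain of three nitrogens. N9 carries a methyl group and is double-bonded to N3; N3 carries a methyl group and the formal plus charge; N1 carries the formal minus charge and the changed group. The other molecule is the alkene, with a double bond between C2 and C6 and a methyl group on C2. Right-hand side, each member: one molecule, a five-membered ring of three nitrogens and two carbons, with the formal charges gone. The new bonds are the same in both members: N9-C2 forms and N1-C6 forms. Gone from the drawing are the two double bonds: N9-N3 drops to a single bond, and C2-C6 drops to a single bond. The changed group stands on N1 on both sides, so it sits directly on an atom whose bonds change. On the right-hand side, N1 is the ring atom between N3 and C6.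

Neither the kind of energy nor the level changes: each number is an electronic reaction energy at B3LYP-D3(BJ)/def2-SVP; the same structures, those optimised in the gas phase, are used in both media; a reaction energy is, for both members, the difference between the separate, relaxed molecules of the two sides, left-hand side subtracted from right-hand side; lower means further towards the negative; at 1.0 kcal/mol or less apart, two reaction energies are too close to call. In the gas phase, -44.8 kcal/mol is computed as the reaction energy of the trifluoroacetyl member, -47.3 kcal/mol as that of the methoxycarbonyl member, so that the methoxycarbonyl member lies 2.5 kcal/mol lower. The reaction energies in a conductor-like polarizable continuum model of acetonitrile are -39.1 kcal/mol (the trifluoroacetyl member) and -41.0 kcal/mol (the methoxycarbonyl member), so that the methoxycarbonyl member lies 1.9 kcal/mol lower. Subtracting the trifluoroacetyl member's reaction energy from the methoxycarbonyl member's gives the energy of a formal exchange: the methoxycarbonyl member's reaction forwards, the trifluoroacetyl member's backwards. The step from the gas phase to the conductor-like model of acetonitrile changes the reaction energy of the trifluoroacetyl member by +5.7 kcal/mol and that of the methoxycarbonyl member by +6.3 kcal/mol; with its sign, the difference is -2.5 kcal/mol before and -1.9 kcal/mol after the change, 0.6 kcal/mol apart. In this class, where 289 pairs of 214 reactions are counted, the median sizes are 6.1 kcal/mol for the shift of a reaction energy and 1.0 kcal/mol for the change of a difference; in eight pairs out of ten the change stays at 1.7 kcal/mol or less; of 224 pairs with a lower member in the gas phase, that member is still the lower in the conductor-like model of acetonitrile in 193, the other one in 1, and the call is too close in 30; that count includes this pair. On a further pair from this class, take the difference as it stands in the gas phase and use that value in the conductor-like model of acetonitrile: eight pairs out of ten stay within 1.7 kcal/mol; the ranking is kept in 193 of 224 ranked pairs; single reaction energies are shifted at least twice as much, 6.1 kcal/mol against 1.0 kcal/mol in the median; the counts compare one setting with the other and give no verdict on the continuum model. For this pair the rule is off by 0.6 kcal/mol, a miss within the 1.7 kcal/mol that covers eight pairs in ten; in the gas phase as in the conductor-like model of acetonitrile, the lower reaction energy belongs to the methoxycarbonyl member.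

How often such an estimate holds was counted on some computed cases of the class; for further cases it may hold less often.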